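`c1c[cH:3][n:4][n:6][cH:1]1.COB(OC)[C:7]#[CH:5]`

The boron atom with its two methoxy groups sits on C7 in `c1c[cH:3][n:4][n:6][cH:1]1.COB(OC)[C:7]#[CH:5]>>COB(OC)[c:7]1[cH:3]cc[cH:1][cH:5]1.[N:6]#[N:4]`, and C5 at the other end of the alkyne carries a hydrogen atom. In the six-membered ring of the other partner, C1 and C3 each carry a hydrogen atom. C1 stands next to N6, C3 stands next to N4, and N4 and N6 are bonded to each other.

Which bonds have to change on the way to the products? C1-C5 and C3-C7 form, while C1-N6 and N4-C3 break. The boron group then stands at C7 on a six-membered carbon ring, with C3 and C5 on either side of it, and N4 and N6 depart as dinitrogen.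

What kind of step is this, and where does the path lead from its saddle point? The step drawn here, read from left to right, is a Diels-Alder reaction of a triazine or pyridazine with an alkyne in which dinitrogen leaves in the same kinetic step. From the saddle point the path followed at this level leads down to the aromatic ring and dinitrogen and passes the bicyclic adduct's geometry without stopping at a minimum.

At which level was the saddle point found? It and the minima on both sides were optimised at B3LYP-D3(BJ)/def2-SVP, and each other level named here is a single point on those geometries.

How high is the barrier, and what does each level give for it? For what comes now, energies are given in electronic energy at B3LYP-D3(BJ)/def2-SVP in the gas phase and a barrier is counted from the separated molecules, unless something else is named. The geometry's own level gives a 22.6 kcal/mol barrier at B3LYP-D3(BJ)/def2-SVP in the gas phase, in electronic energy, above the separated molecules. The first single point yields a 26.4 kcal/mol barrier at B3LYP-D3(BJ)/def2-TZVP//B3LYP-D3(BJ)/def2-SVP in the gas phase, in electronic energy, above the separated molecules. The second returns a 19.0 kcal/mol barrier at PBE0-D3(BJ)/def2-SVP//B3LYP-D3(BJ)/def2-SVP in the gas phase, in electronic energy, above the separated molecules. The third comes to a 25.5 kcal/mol barrier at ωB97X-D/def2-SVP//B3LYP-D3(BJ)/def2-SVP in the gas phase, in electronic energy, above the separated molecules. The fourth arrives at a 28.9 kcal/mol barrier at ωB97X-D/def2-TZVP//B3LYP-D3(BJ)/def2-SVP in the gas phase, in electronic energy, above the separated molecules.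

What energy separates the two sides of the drawn equation? The geometry's own level gives a reaction energy of -92.0 kcal/mol at B3LYP-D3(BJ)/def2-SVP in the gas phase, in electronic energy, between the separate, relaxed molecules of the two sides. From the first single point comes a reaction energy of -90.8 kcal/mol at B3LYP-D3(BJ)/def2-TZVP//B3LYP-D3(BJ)/def2-SVP in the gas phase, in electronic energy, between the separate, relaxed molecules of the two sides. The second has a reaction energy of -94.0 kcal/mol at PBE0-D3(BJ)/def2-SVP//B3LYP-D3(BJ)/def2-SVP in the gas phase, in electronic energy, between the separate, relaxed molecules of the two sides. The third has a reaction energy of -94.3 kcal/mol at ωB97X-D/def2-SVP//B3LYP-D3(BJ)/def2-SVP in the gas phase, in electronic energy, between the separate, relaxed molecules of the two sides. The fourth closes this series with a reaction energy of -93.3 kcal/mol at ωB97X-D/def2-TZVP//B3LYP-D3(BJ)/def2-SVP in the gas phase, in electronic energy, between the separate, relaxed molecules of the two sides.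

How far does each barrier stand from the one at the geometry's own level? Taking the levels in the same order, in electronic energy in the gas phase, the change from B3LYP-D3(BJ)/def2-SVP to B3LYP-D3(BJ)/def2-TZVP//B3LYP-D3(BJ)/def2-SVP raises the barrier, counted from the separated molecules, by 3.8 kcal/mol. For the second single point, in electronic energy in the gas phase, the change from B3LYP-D3(BJ)/def2-SVP to PBE0-D3(BJ)/def2-SVP//B3LYP-D3(BJ)/def2-SVP lowers the barrier, counted from the separated molecules, by 3.6 kcal/mol. For the third, in electronic energy in the gas phase, the change from B3LYP-D3(BJ)/def2-SVP to ωB97X-D/def2-SVP//B3LYP-D3(BJ)/def2-SVP raises the barrier, counted from the separated molecules, by 2.9 kcal/mol. And for the fourth, in electronic energy in the gas phase, the change from B3LYP-D3(BJ)/def2-SVP to ωB97X-D/def2-TZVP//B3LYP-D3(BJ)/def2-SVP raises the barrier, counted from the separated molecules, by 6.3 kcal/mol.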